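`CC(=O)c1ccc([C:5]([S:3][CH2:2][CH:7]=[CH2:1])=[CH2:6])cc1`

How much does the barrier of this sulfur-to-carbon shift change from one level of theory to another?

Begin with the ring of atoms in which the bonds change. At the saddle point the reacting atoms C6, C5, S3, C2, C7 and C1 form a ring of six atoms, and its shape is a boat. Now look at the reactant, `[CH2:1]=[CH:7][CH2:2][S:3][C:5](=[CH2:6])c1ccc(C(C)=O)cc1`. A benzene ring with an acetyl group carries C5. This carbon holds the methylene end C6 by a double bond and also holds S3. The sulfur carries the chain C2, C7, C1, with a double bond between C7 and C1.

In this step the new bond C6-C1 forms and S3-C2 breaks. C5-S3 rises to a double bond, and so does C2-C7. C6-C5 drops to a single bond, and so does C7-C1. The product is `[CH2:2]=[CH:7][CH2:1][CH2:6][C:5](=[S:3])c1ccc(C(C)=O)cc1`, with the sulfur doubly bonded to C5.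

The saddle point and the minima on both sides were optimised at B3LYP-D3(BJ)/def2-SVP in the gas phase; each other level here is a single point on those geometries. Two questions are open. How high is the barrier at each level? What is the reaction energy beside it?

For the energies, barriers are counted from the reactant at its lowest located minimum; unless something else is named they are given in electronic energy, in the gas phase, at B3LYP-D3(BJ)/def2-SVP. The saddle point comes out with a 23.9 kcal/mol barrier in electronic energy above the reactant at its lowest located minimum at B3LYP-D3(BJ)/def2-SVP in the gas phase. For the step as a whole, the calculation finds a reaction energy in electronic energy between the separate, relaxed molecules of the two sides at B3LYP-D3(BJ)/def2-SVP in the gas phase that comes to -4.4 kcal/mol.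

Next, keep the basis set and remove the dispersion term. On the same geometries the calculation gives a 24.7 kcal/mol barrier in electronic energy above the reactant at its lowest located minimum at B3LYP/def2-SVP//B3LYP-D3(BJ)/def2-SVP in the gas phase. The step as a whole shows a reaction energy in electronic energy between the separate, relaxed molecules of the two sides at B3LYP/def2-SVP//B3LYP-D3(BJ)/def2-SVP in the gas phase that comes to -5.5 kcal/mol. What does the dispersion term do to the barrier? At B3LYP-D3(BJ)/def2-SVP, in electronic energy, the D3(BJ) dispersion term moves the barrier, counted from the reactant at its lowest located minimum, by 0.8 kcal/mol, which counts as about the same.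

The last level has another functional and another basis set. On those geometries the saddle point shows a 26.8 kcal/mol barrier in electronic energy above the reactant at its lowest located minimum at PBE0-D3(BJ)/def2-TZVP//B3LYP-D3(BJ)/def2-SVP in the gas phase. For the whole step it has a reaction energy in electronic energy between the separate, relaxed molecules of the two sides at PBE0-D3(BJ)/def2-TZVP//B3LYP-D3(BJ)/def2-SVP in the gas phase that comes to -2.1 kcal/mol. And what is the shift against the level of the geometry? Set against B3LYP-D3(BJ)/def2-SVP, PBE0-D3(BJ)/def2-TZVP//B3LYP-D3(BJ)/def2-SVP raises the barrier, counted from the reactant at its lowest located minimum, by 2.9 kcal/mol, both in electronic energy in the gas phase.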